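The nitrone is the same in both reactions: `C/[N+:8]([O-:1])=[CH:3]/c1ccccc1F`, with a methyl on N8 and an ortho-fluorophenyl group on C3. The alkynes are `C[C:4]#[C:5]C(F)(F)F` and `CS[C:5]#[C:4]C`. Each has a methyl on C4. C5 carries the group that varies, trifluoromethyl in one member and methylthio in the other. The trifluoromethyl reaction as drawn: `C/[N+:8]([O-:1])=[CH:3]/c1ccccc1F.C[C:4]#[C:5]C(F)(F)F>>C[N:8]1[O:1][C:4](C)=[C:5](C(F)(F)F)[C@@H:3]1c1ccccc1F`. Both reactions make the same two new bonds: C3-C5 forms and O1-C4 forms. The product ring holds five atoms: O1, N8, C3, C5 and C4. In the drawing C3-N8 drops to a single bond and C5-C4 drops to a double bond. Note for later: the change sits directly on a reacting atom, one that gains a bond.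

The forecaster pictured the nitrone as mainly the electron-rich component. It reasoned that the trifluoromethyl group would withdraw density from C5. It argued, mistakenly, that C5 would then be a good site for attack by the electron-rich end of the dipole; that end is the oxygen, which bonds to C4, probably the more electrophilic carbon of this alkyne. With the methylthio group, the lone pair on sulfur would push density toward C4. The forecaster reasoned that the oxygen would then meet an electron-rich C4, a pairing that should raise the barrier. The forecaster expected the trifluoromethyl member to have the lower barrier, and it guessed a size for the gap as well.

Here the level is ωB97M-V/def2-TZVP//B3LYP-D3(BJ)/def2-SVP in the gas phase, energies are told in electronic energy and a barrier is measured from the separated molecules, save where something else is named. The blind forecast that the trifluoromethyl member would have the lower barrier holds: the barrier in electronic energy above the separated molecules at ωB97M-V/def2-TZVP//B3LYP-D3(BJ)/def2-SVP in the gas phase for the methylthio member, 13.0 kcal/mol, is higher than that for the trifluoromethyl member, 10.1 kcal/mol. Set side by side, the barrier in electronic energy above the separated molecules at ωB97M-V/def2-TZVP//B3LYP-D3(BJ)/def2-SVP in the gas phase of the methylthio member lies 2.9 kcal/mol above that of the trifluoromethyl member. On the size of that gap: the blind forecast of 4.0 kcal/mol for the gap by which the trifluoromethyl member would lie below the other, both barriers taken in electronic energy above the separated molecules at ωB97M-V/def2-TZVP//B3LYP-D3(BJ)/def2-SVP in the gas phase, came out 1.1 kcal/mol too large, which counts as a hit.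

Now each transition state, one bond at a time. By bond order is meant the Wiberg bond order in the IAO basis, at B3LYP-D3(BJ)/def2-SVP. C3-C5 is the bond that touches the varied group, and O1-C4 is the other forming bond. For the trifluoromethyl member on its own, O1-C4 and C3-C5 are about equally far along at the transition state of the trifluoromethyl member. Across the pair, the two members are about the same in the C3-C5 distance, the O1-C4 distance, the mean share of their change in bond order that the two forming bonds have made and the synchronicity, all at the transition state. On the position along the path, the transition state is early in both members.

Where the step ends: the reaction energy in electronic energy between the separate, relaxed molecules of the two sides at ωB97M-V/def2-TZVP//B3LYP-D3(BJ)/def2-SVP in the gas phase for the trifluoromethyl member, -53.2 kcal/mol, is lower than that for the methylthio member, -49.4 kcal/mol. One more pair of barriers to keep beside the main ones: the barrier in electronic energy above the separated molecules at B3LYP-D3(BJ)/def2-SVP in the gas phase for the trifluoromethyl member, 5.8 kcal/mol, is lower than that for the methylthio member, 8.8 kcal/mol.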